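`[Cl:7][C:5][Cl:1].CC(=O)OCC(C)(C)[C:4]#[CH:3]`

Two chlorine atoms sit on C5, the two-coordinate carbon of `[Cl:7][C:5][Cl:1]`. In `CC(=O)OCC(C)(C)[C:4]#[CH:3]` the alkyne end C3 carries one hydrogen, and its partner C4 carries a quaternary carbon with two methyl groups and a methylene group; that methylene group bears the oxygen of an acetate ester. As drawn, the step reads `[Cl:7][C:5][Cl:1].CC(=O)OCC(C)(C)[C:4]#[CH:3]>>CC(=O)OCC(C)(C)[C:4]1=[CH:3][C@@:5]1([Cl:7])[Cl:1]`. The step drawn here, read from left to right, is an addition of a singlet carbene to an alkyne (a cyclopropene forms). The product side is one molecule, `CC(=O)OCC(C)(C)[C:4]1=[CH:3][C:5]1([Cl:7])[Cl:1]`, which holds every atom of both reactants. Two new bonds stand in it, C5-C3 and C5-C4, and both start from the carbene carbon. C3, C4 and C5 thereby make up a three-membered ring. C3-C4 drops from a triple to a double bond and lies inside that ring. No bond breaks as drawn. C5 goes from two bonds to four, two of them ring bonds, and it now stands as a geminal dichloride carbon next to both ends of the double bond. C3 and C4 each gain one bond to carbon and become the two alkene carbons of the ring.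

Throughout this class two molecules become one; the geometries, the harmonic frequencies and the energies all come from one level, B3LYP-D3(BJ)/def2-SVP in the gas phase; both reaction energies are taken between the separate, relaxed molecules of the two sides, the reactant side's energy being taken off the product side's; free energies are for ideal gases at 298.15 K, each species at 1 atm. The correction of this step is +16.7 kcal/mol: its reaction energy is -76.6 kcal/mol in electronic energy and -59.9 kcal/mol in free energy. By itself the entropy term is +13.9 kcal/mol: of two molecules' translation and rotation only one molecule's is left in the product; the rest of the correction, +2.8 kcal/mol, is zero-point energy and thermal enthalpy. Over 22,021 computed steps of every class in which two molecules become one (up to 28 non-hydrogen atoms), the correction has a median of +18.1 kcal/mol, and four in five lie between +16.1 kcal/mol and +19.7 kcal/mol; for a step whose class is not counted, that gives: electronic reaction energy plus 18.1 kcal/mol, margin 2.0 kcal/mol. That margin comes from the classes counted, most of them cycloadditions, and does not hold for every class: many steps that join two molecules add only about 15 kcal/mol. Within the class, over 239 counted steps, the correction has its median at +16.0 kcal/mol; +15.2 kcal/mol to +16.9 kcal/mol holds four of five; the step told here stands inside that range. To estimate the reaction energy in free energy of a further step of this class, add 16.0 kcal/mol to its electronic reaction energy and allow 0.9 kcal/mol, as far as that range reaches from the median; the two margins come from how far the corrections scatter; the error of the level itself is in neither. This step by the coarser rule: -58.5 kcal/mol, against -59.9 kcal/mol from the calculation, a gap of 1.4 kcal/mol, inside that rule's margin of 2.0 kcal/mol. Worked with the class's median, -76.6 kcal/mol plus 16.0 kcal/mol comes to -60.6 kcal/mol, 0.7 kcal/mol from the computed -59.9 kcal/mol, inside the class's margin of 0.9 kcal/mol; the nearer estimate is the class's. On the same geometries the more reliable ωB97M-V/def2-TZVP gives this step an electronic reaction energy of -69.5 kcal/mol.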